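`Fc1ccccc1[C:7]#[N+:1][S-:9].CS[CH:2]=[CH2:4]`

As drawn, an ortho-fluorophenyl ring is bonded to C7 of the nitrile sulfide and a methylthio group to C2 of the alkene, in the reaction `Fc1ccccc1[C:7]#[N+:1][S-:9].CS[CH:2]=[CH2:4]>>CS[C@@H:2]1[C:7](c2ccccc2F)=[N:1][S:9][CH2:4]1`. As drawn, from left to right, this step is a 1,3-dipolar cycloaddition of a nitrile sulfide to an alkene. In the aryl ring of `Fc1ccccc1[C:7]#[N+:1][S-:9]`, the fluorine stands on the ring carbon adjacent to the one bonded to C7. The three atoms C7, N1 and S9 form a chain, drawn with a triple bond between C7 and N1 and a single bond between N1 and S9. N1 carries a formal positive charge and S9 a formal negative charge, and C7 bears no hydrogen. In `[CH2:4]=[CH:2]SC`, a double bond joins C2 and C4. C2 bears one hydrogen and the sulfur of the methylthio group, and C4 is a methylene end with two hydrogens. Neither the fluorine nor the sulfur of the methylthio group takes part in a bond that changes. Two bonds form: C7-C2 forms between the aryl-bearing carbon and the sulfur-bearing carbon of the alkene, and S9-C4 forms between the terminal sulfur and the methylene end. Of the two ways to join the ends of these molecules, the one drawn links the two substituted carbons to each other. C2-C4 drops to a single bond. C7-N1 is drawn as a triple bond in the reactant and as a double bond in the product. The product `CS[C@H:2]1[CH2:4][S:9][N:1]=[C:7]1c1ccccc1F` is an uncharged five-membered ring in which C7 bears the aryl ring and its double bond to N1, S9 is bonded to N1 and C4, and C2, still bearing the methylthio group and one hydrogen, is a stereocentre drawn in one configuration. On geometries from B3LYP-D3(BJ)/def2-SVP throughout: electronic energies in the gas phase, with barriers from the separated molecules. Between B3LYP-D3(BJ)/def2-SVP and B3LYP-D3(BJ)/def2-TZVP this step's barrier moves by +3.5 kcal/mol: from 6.1 kcal/mol to 9.6 kcal/mol. Eight of ten of the 453 steps of its class computed alike show a move between +2.2 kcal/mol and +4.1 kcal/mol, with a median of +3.0 kcal/mol: this step lies inside that span. In eight of ten or more of these steps the class's median, added to the barrier at B3LYP-D3(BJ)/def2-SVP, gave the barrier at B3LYP-D3(BJ)/def2-TZVP to within 1.1 kcal/mol: on a next step of the class computed alike allow for that much. This step's own sum, 9.1 kcal/mol, misses its barrier at B3LYP-D3(BJ)/def2-TZVP by 0.5 kcal/mol: within the allowance.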